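`c1cc([CH2:6]/[CH:2]=[CH:11]\[CH:4]=[CH:3]/[CH:9]=[CH2:7])co1>>c1cc(/[CH:6]=[CH:2]/[CH:11]=[CH:4]\[CH:3]=[CH:9]/[CH3:7])co1`

`C1CC([CH2:6]/[CH:2]=[CH:11]\[CH:4]=[CH:3]/[CH:9]=[CH2:7])C1>>C1CC(/[CH:6]=[CH:2]/[CH:11]=[CH:4]\[CH:3]=[CH:9]/[CH3:7])C1`

Taken from left to right as drawn, the one reaction is a [1,7]-sigmatropic hydrogen shift and so is the other.

The 3-furyl member and the cyclobutyl member have the same open chain of seven carbon atoms, running from C6 through C2, C11, C4, C3 and C9 to C7, and the same changes of bonds along it. On the left-hand side of each reaction stands a triene in which C6 is a saturated carbon carrying H6 and C7 is a methylene end. On the right-hand side stands a triene in which C7 is a methyl end carrying the former H6 and C6 is an alkene carbon. Between the two sides, H6-C7 forms and H6-C6 breaks. C6-C2, C11-C4 and C3-C9 each rises to a double bond. C2-C11, C4-C3 and C9-C7 each drops to a single bond. The one group that is changed stands on C6. In the 3-furyl member it is a furan ring joined to C6 through a ring carbon; in the cyclobutyl member it is a saturated carbon ring. On each side of both reactions the group is bonded directly to C6, an atom whose bonds change, and C7 lies six bonds from C6 along the chain.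

The structures of reactants and products were optimised once, at B3LYP-D3(BJ)/def2-SVP, and both levels use them; two reaction energies within 1.0 kcal/mol of each other are too close to call; otherwise the more negative one is named as the lower; both reaction energies are defined alike: the difference between the reactant and the product, each at its lowest located minimum, with the left-hand side subtracted; the reaction energies compared are electronic ones, for the gas phase.

At B3LYP/def2-SVP, -9.2 kcal/mol is computed as the reaction energy of the 3-furyl member, -4.7 kcal/mol as that of the cyclobutyl member, so that the 3-furyl member lies 4.5 kcal/mol lower.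

At B3LYP-D3(BJ)/def2-SVP the reaction energy of the 3-furyl member is -8.4 kcal/mol and that of the cyclobutyl member -3.4 kcal/mol: the 3-furyl member is lower in reaction energy by 5.0 kcal/mol.

The difference, the cyclobutyl member's reaction energy less the 3-furyl member's, is what a formal exchange would cost or give: the cyclobutyl member's reaction forwards together with the 3-furyl member's backwards.

The 3-furyl member's reaction energy shifts by +0.8 kcal/mol between B3LYP/def2-SVP and B3LYP-D3(BJ)/def2-SVP; the cyclobutyl member's shifts by +1.3 kcal/mol; the difference between the two changes by 0.5 kcal/mol, from +4.5 kcal/mol to +5.0 kcal/mol.

From 66 reactions of this class 164 pairs were formed and counted: one reaction energy shifts by 1.1 kcal/mol and a pair's difference by 0.3 kcal/mol (median sizes); in eight pairs out of ten the difference changes by 0.7 kcal/mol at most; a lower member can be named at B3LYP/def2-SVP in 92 pairs: at B3LYP-D3(BJ)/def2-SVP the same member is lower in 82, the other in none, and the call is too close in 10; this pair is part of that count.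

If a further pair from the class is to be judged, the difference at B3LYP/def2-SVP serves as the estimate at B3LYP-D3(BJ)/def2-SVP, to within 0.7 kcal/mol eight times out of ten; of the 92 ranked pairs the ranking survives in 82; one reaction energy alone shifts by 1.1 kcal/mol in the median, at least double the 0.3 kcal/mol of a difference; the accuracy of either level is not what these counts test.

For this pair the rule is off by 0.5 kcal/mol, a miss within the 0.7 kcal/mol that covers eight pairs in ten; at B3LYP/def2-SVP as at B3LYP-D3(BJ)/def2-SVP, the lower reaction energy belongs to the 3-furyl member.

How often such an estimate holds was counted on some computed cases of the class; for further cases it may hold less often.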